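How high is the barrier for the step we have on the board today? Let us write it out: `CC(C)(C)c1ccc(-c2c(C(=O)[O-])sc([S@@+:5](C)[O-:2])c2C#N)cc1.[CH3:6][Cl:1]>>CC(C)(C)c1ccc(-c2c(C(=O)[O-])sc([S@@+:5](C)[O:2][CH3:6])c2C#N)cc1.[Cl-:1]`. In kind, the step is a substitution of halide by an anion.

We begin with the left side. The substrate is `C[S@@+:5]([O-:2])c1sc(C(=O)[O-])c(-c2ccc(C(C)(C)C)cc2)c1C#N`. It is built on a five-membered ring holding one sulfur atom. That ring carries a carboxylate group, a cyano group, a para tert-butylphenyl group and one further sulfur centre. This centre, S5, bears the positive formal charge, a methyl group and O2, and O2 bears a negative formal charge. The other partner is the chloromethane, `[CH3:6][Cl:1]`, where C6 has three hydrogens and Cl1. On the right, O2-C6 forms and C6-Cl1 breaks. Cl1 appears as chloride, and the methyl group of the chloromethane sits on O2.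

We have several questions for the saddle point. How long are these two bonds there? How straight is the line through O2, C6 and Cl1? Which partner gives up charge?

For scale, the reactant side has C6-Cl1 of length 1.80 Å in the path's first minimum, and the product side has O2-C6 at 1.44 Å at the product end. Now the saddle point itself: the calculation finds lengths of 1.75 Å for O2-C6 and 2.51 Å for C6-Cl1 at the saddle point. The three atoms on the board form O2-C6-Cl1 at 174° in the transition structure.

What about the bonding in that structure? A word on terms: GFN2-xTB supplied the Wiberg bond orders and the charges. For the two bonds we have been watching, the computed values are a bond order of 0.55 for O2-C6 at the transition state and a bond order of 0.31 for C6-Cl1. S5-O2 is drawn as a single bond on both sides. What does the optimised structure make of it? It carries a bond order of 1.46 for S5-O2.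

Where does the charge go? The substrate has given up charge at the saddle point, and the chloromethane has taken up charge at the saddle point.

We can return to our opening question. On to the height: values are gas-phase free energy (Grimme's treatment of low modes, 298 K, 1 atm), measured from the complex of both partners, save where noted. OrbMol v2 (a neural network potential) gave both geometries and energies. For the step on the board, the calculation returns a barrier of 40.3 kcal/mol. The barrier is that of a single initial conformer. The potential stands in for ωB97M-V in def2-TZVPD.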